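Follow the step `C1CC(/[CH:4]=[CH:8]\[CH2:6][SiH3:2])C1>>C1CC([C@@H:4]([SiH3:2])[CH:8]=[CH2:6])C1` along its path from the reactant end to the product end, and state how high the barrier is and where the transition state lies.

The answer opens with the reactant, `C1CC(/[CH:4]=[CH:8]\[CH2:6][SiH3:2])C1`. Its silicon atom, Si2, carries three hydrogens and one carbon neighbour, the methylene carbon C6. C6 is bonded to C8, C8 is joined by a double bond to C4, and C4 is bonded to a ring carbon. The cyclobutane ring holds four carbon atoms and is drawn alike on both sides of the arrow.

The product, `C1CC([C@@H:4]([SiH3:2])[CH:8]=[CH2:6])C1`, has Si2 on C4. There C4 carries Si2, one hydrogen, C8 and the ring carbon, four different neighbours, so it is a stereocentre, and C8 is joined by a double bond to C6, now a methylene end. Reading the two drawings against each other gives the bond changes. Si2-C4 forms. Si2-C6 breaks. C6-C8 rises to a double bond, and C8-C4 drops to a single bond. The three carbons C4, C8 and C6 stay linked as one chain, and the silicon atom moves from one end of that chain to the other.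

As drawn, from left to right, this step is a 1,3-silyl shift of an allylsilane.

Two definitions are needed for the path. Energies are given in electronic energy at B3LYP-D3(BJ)/def2-SVP in the gas phase, unless something else is named, and a barrier is counted from the minimum at the reactant end of the path. By bond order is meant the Wiberg bond order in the IAO basis.

The atoms to watch are Si2, C4 and C6, and the two distances to read are Si2-C4 and Si2-C6. 1% into the stretch of the path in which the bonds change, the electronic energy at B3LYP-D3(BJ)/def2-SVP in the gas phase stands at 19.3 kcal/mol above the minimum at the reactant end of the path; Si2-C4 is 2.77 Å long (bond order 0.05), Si2-C6 is 1.94 Å long (0.84).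

C8 lies between C4 and C6 in the chain. Where does the transition state lie? The transition state lies at 50% of the stretch of the path in which the bonds change. What do the bonds at Si2 look like there? 50% into the stretch of the path in which the bonds change, the electronic energy at B3LYP-D3(BJ)/def2-SVP in the gas phase stands at 51.3 kcal/mol above the minimum at the reactant end of the path; Si2-C4 is 2.35 Å long (bond order 0.25), Si2-C6 is 2.35 Å long (0.26). How high is the barrier? In the calculation the climb comes out as a barrier of 51.3 kcal/mol in electronic energy above the minimum at the reactant end of the path at B3LYP-D3(BJ)/def2-SVP in the gas phase, and beside it stands a barrier of 49.3 kcal/mol in electronic energy above the minimum at the reactant end of the path at ωB97M-V/def2-TZVP//B3LYP-D3(BJ)/def2-SVP in the gas phase. How far have the bond changes come at the transition state? Judged by how far the bond changes have come at the transition state, 50% on average (under 40% early, over 60% late), the transition state is central; the per cent of the stretch says where it lies on the way, which is another measure. The path has a single stage.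

Now back to the bonds Si2-C4 and Si2-C6. 99% into the stretch of the path in which the bonds change, the electronic energy at B3LYP-D3(BJ)/def2-SVP in the gas phase stands at 22.0 kcal/mol above the minimum at the reactant end of the path; Si2-C4 is 1.99 Å long (bond order 0.81), Si2-C6 is 2.80 Å long (0.05). At 99% of that stretch the path is not yet at its end: the energy there lies 19.3 kcal/mol above the minimum at the product end of the path. The calculation gives a reaction energy of 2.7 kcal/mol in electronic energy between the minima at the two ends of the path at B3LYP-D3(BJ)/def2-SVP in the gas phase.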